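`C[C:9](c1ccccc1)=[N+:6]=[N-:2].[CH2:1]=[CH2:5]>>C[C@:9]1(c2ccccc2)[N:6]=[N:2][CH2:5][CH2:1]1`

`CC(=O)[C:9](C)=[N+:6]=[N-:2].[CH2:1]=[CH2:5]>>CC(=O)[C@@:9]1(C)[N:6]=[N:2][CH2:5][CH2:1]1`

Read from left to right, both reactions drawn here are of one class: each is a 1,3-dipolar cycloaddition of a diazo compound to an alkene.

In both the phenyl member and the acetyl member, the partner is ethene, its two carbons C1 and C5 joined by a double bond. Both members also bring the same reacting chain of three atoms: C9 is the diazo carbon, N6 the central nitrogen with a formal plus charge, and N2 the end nitrogen with a formal minus charge. In both, C9 carries a methyl group. Two bonds form, C9-C1 and N2-C5, and these tie the diazo compound to ethene at both ends. No bond is drawn as breaking outright. C9-N6 drops to a single bond, and C1-C5 drops to a single bond. The one change between the reactions is the other group on C9: a phenyl ring in the phenyl member, an acetyl group in the acetyl member. That group sits directly on an atom that gains a bond, and none of its own bonds form or break as drawn. Each product is a neutral five-membered ring running C9, N6, N2, C5, C1, with a double bond between N6 and N2. In it, C9 holds the methyl group, the varied group and two ring bonds.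

Either member's barrier starts from the separated molecules; two barriers that lie 1.0 kcal/mol or less apart count as too close to call; the barriers are given at B3LYP-D3(BJ)/def2-SVP, in the gas phase, all of them; both kinds of energy are computed on one set of geometries, optimised at B3LYP-D3(BJ)/def2-SVP, with the harmonic frequencies from there; a zero-point-corrected energy holds the electronic energy and the zero-point energy of the harmonic vibrations.

The phenyl member's barrier stands at 11.3 kcal/mol and the acetyl member's at 13.2 kcal/mol in electronic energy: the phenyl member has the lower barrier, by 1.9 kcal/mol.

In the zero-point-corrected energy, the phenyl member has a barrier of 13.0 kcal/mol and the acetyl member one of 15.0 kcal/mol; the gap is 2.0 kcal/mol, and the lower barrier is the phenyl member's.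

The phenyl member's barrier moves by +1.7 kcal/mol from electronic energy to the zero-point-corrected energy, the acetyl member's by +1.8 kcal/mol; the gap, the acetyl member's barrier less the phenyl member's, goes from +1.9 kcal/mol to +2.0 kcal/mol: a move of 0.1 kcal/mol.

Across 122 counted pairs of 139 reactions in this class, 1.9 kcal/mol is the median size of a barrier's move and 0.2 kcal/mol that of a gap's; eight of ten gaps move by 0.3 kcal/mol or less; of the 102 pairs whose gap is called in electronic energy, the order in the zero-point-corrected energy is the same in 102, the reverse in none and too close to call in none; this pair is among those counted.

Turning to a further pair of the class, the gap in the zero-point-corrected energy is usually found within 0.3 kcal/mol of the gap in electronic energy; against a gap's 0.2 kcal/mol, a barrier's own median move is 1.9 kcal/mol: twice as much or more; what is counted is what the change of the kind of energy does to a pair's gap, not the error of the harmonic treatment.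

This pair's own move of the gap, 0.1 kcal/mol, lies within the 0.3 kcal/mol that covers eight cases of ten; the pair's order holds: the phenyl member has the lower barrier in electronic energy and in the zero-point-corrected energy.

How often such an estimate holds was counted on some computed cases of the class; for further cases it may hold less often.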